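Bonds to make and break, reading `C[C:3](=[CH2:8])[CH-:7][N+:4](c1ccc(Cl)cc1)=[CH2:2]>>C[C:3]1=[CH:7][N:4](c2ccc(Cl)cc2)[CH2:2][CH2:8]1` from left to right: C2-C8 forms, and that is the one new bond; no bond comes apart outright. C3-C8 drops to a single bond, N4-C2 drops to a single bond, and C7-C3 rises to a double bond.

Note on the drawing: the reactant is an open chain with two methylene ends, C2 on N4 and C8 on C3. Between them, N4 carries a formal plus charge and C7 a formal minus charge. The product, `C[C:3]1=[CH:7][N:4](c2ccc(Cl)cc2)[CH2:2][CH2:8]1`, carries neither charge and holds a five-membered ring with one nitrogen in it. The methyl group stays on C3 and the chlorophenyl group stays on N4.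

As drawn, from left to right, this step is a 1,5-electrocyclisation of a C-vinyl azomethine ylide.

Open points for me: how high is the saddle point, from which zero is that height counted, and how far does the height move from one level of theory to another? And where does the path end?

The setting, unless another is named: electronic energy, ωB97M-V/def2-TZVP//B3LYP-D3(BJ)/def2-SVP, the gas phase; a barrier is measured from the reactant at its lowest located minimum.

The climb to the saddle point comes out as an 8.1 kcal/mol barrier in electronic energy above the reactant at its lowest located minimum at ωB97M-V/def2-TZVP//B3LYP-D3(BJ)/def2-SVP in the gas phase.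

Now the zero. One molecule goes in, so there is no complex of two partners to count from. A second count comes from the path itself: the calculation has an 8.1 kcal/mol barrier in electronic energy above the minimum at the reactant end of the path at ωB97M-V/def2-TZVP//B3LYP-D3(BJ)/def2-SVP in the gas phase.

Next the level of theory. The geometries stay put for this comparison, and the energy method is what changes.

Level after level on the same structures (the saddle point and the minima on both sides, from B3LYP-D3(BJ)/def2-SVP), the barrier in electronic energy above the reactant at its lowest located minimum in the gas phase reads 8.0 kcal/mol at B3LYP-D3(BJ)/def2-SVP, 7.6 kcal/mol at B3LYP/6-31G(d), 9.0 kcal/mol at B3LYP-D3(BJ)/def2-TZVP, 8.8 kcal/mol at ωB97X-D/6-311+G(d,p) and 8.1 kcal/mol at ωB97M-V/def2-TZVP.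

Against the level that made the geometries, from B3LYP-D3(BJ)/def2-SVP to B3LYP/6-31G(d)//B3LYP-D3(BJ)/def2-SVP the barrier, counted from the reactant at its lowest located minimum, moves by 0.4 kcal/mol, which counts as about the same; both barriers are in electronic energy in the gas phase. Likewise, from B3LYP-D3(BJ)/def2-SVP to ωB97X-D/6-311+G(d,p)//B3LYP-D3(BJ)/def2-SVP the barrier, counted from the reactant at its lowest located minimum, moves by 0.8 kcal/mol, which counts as about the same; both barriers are in electronic energy in the gas phase.

Last open point: the far end of the path, with the ring closed.

The step has a -45.9 kcal/mol reaction energy in electronic energy between the minima at the two ends of the path at B3LYP-D3(BJ)/def2-SVP in the gas phase.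

It also has a -49.8 kcal/mol reaction energy in electronic energy between the minima at the two ends of the path at ωB97M-V/def2-TZVP//B3LYP-D3(BJ)/def2-SVP in the gas phase.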